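`Br[C:8]([CH:6]=[CH2:5])=[CH2:7].O=C1C=CC(=O)[CH:1]=[C:4]1Cl`

On seeing the two structures, the forecaster thought of a ring closure in which a four-carbon chain adds across one double bond of a six-membered ring. The chain is C5, C6, C8 and C7, with bromine on C8. The double bond is C1-C4, with chlorine on C4 and a carbonyl group next to each of its two carbons.

What has to happen can be read off the drawing. C5-C1 forms and C7-C4 forms. In the same step C6-C8 rises to a double bond, while C5-C6, C8-C7 and C1-C4 each drop to a single bond. The product carries a new six-membered ring joined to the old one along C1-C4.

How high would the barrier be? The forecaster reasoned that the double bond between two carbonyl groups, with chlorine on it, would take up electrons and that the bromine-bearing chain would give them. It thought that bromine would help the chain only weakly. The barrier should therefore lie where additions of simple dienes to quinones lie, in the forecaster's view, and below that of a pair with no such help.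

How long would the two new bonds be at the saddle point? The forecaster expected them to be unequal. It reasoned that C4 has no hydrogen left and bears chlorine, so that approach to it would be the harder one. It thought that C1, a carbon with one hydrogen, would be the end that draws electrons more strongly. C7 was thought to be the better donor end of the chain, but the forecaster judged that the difficulty at C4 would decide the geometry. C5-C1 should then be the closer contact and C7-C4 the wider one.

Where on the way would the saddle point lie? The forecaster argued that the reaction should release energy and that the partners would be polarised, so the saddle point was expected to come early.

Now the calculation, beginning with names: partner A is `[CH2:5]=[CH:6][C:8](=[CH2:7])Br`, which bears C5, C6, C7 and C8, and partner B is `O=C1C=CC(=O)[C:4](Cl)=[CH:1]1`, which bears C1 and C4. The reacting atoms form a ring of six atoms at the transition state, in the endo arrangement, and the vibrational analysis shows a single imaginary frequency of 451i cm-1.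

The geometry comes next. The optimised saddle point has C5-C1 at 2.11 Å at the transition state. On this contact, the forecast of 2.15 Å for C5-C1 came out 0.04 Å too long, which counts as a hit. The other contact is found as C7-C4 at 2.35 Å. The forecast of 2.50 Å for C7-C4 came out 0.15 Å too long, which counts as a hit. At the far end these contacts stand as C5-C1 at 1.53 Å at the product end of the path and C7-C4 at 1.54 Å.

How far have the bonds come? A word on terms: by bond order is meant the Wiberg bond order in the IAO basis, by charge the IAO charge, at B3LYP-D3(BJ)/def2-SVP. In these terms C5-C1 stands at 41% of its change in bond order at the transition state, and C7-C4 stands at 30% of its change in bond order. For the pair, on average the two forming bonds stand at 35% of their change in bond order. As to the place of the saddle point on the way, the blind forecast that the transition state would be early holds: this is an early transition state.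

What passes between the molecules at that point? The charge analysis says that partner A has given up 0.16 e of charge at the transition state. The frontier orbitals leave a gap of 2.9 eV from the HOMO of partner A to the LUMO of partner B at B3LYP-D3(BJ)/def2-SVP.

The energies remain, and for them the level is ωB97M-V/def2-TZVP//B3LYP-D3(BJ)/def2-SVP in the gas phase and the energies are given in electronic energy, unless something else is named; a barrier is counted from the separated molecules. The whole change comes with a reaction energy of -46.3 kcal/mol in electronic energy between the separate, relaxed molecules of the two sides at ωB97M-V/def2-TZVP//B3LYP-D3(BJ)/def2-SVP in the gas phase. At the level of the geometry, the 21.3 kcal/mol of electronic energy to distort partner A, the 11.4 kcal/mol of electronic energy to distort partner B and the electronic interaction energy of -25.1 kcal/mol between them add up to the barrier of 7.6 kcal/mol in electronic energy above the separated molecules at B3LYP-D3(BJ)/def2-SVP in the gas phase. The refined energy amounts to a barrier of 14.6 kcal/mol in electronic energy above the separated molecules at ωB97M-V/def2-TZVP//B3LYP-D3(BJ)/def2-SVP in the gas phase. For the height of the climb, the blind forecast of 13.5 kcal/mol for the barrier in electronic energy above the separated molecules at ωB97M-V/def2-TZVP//B3LYP-D3(BJ)/def2-SVP in the gas phase came out 1.1 kcal/mol too low, which counts as a hit.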